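Note to self, bonds to make and break in `Clc1ccc([C:3]#[N+:8][S-:2])cc1.C[C:9](C=O)=[CH2:6]>>C[C@:9]1(C=O)[C:3](c2ccc(Cl)cc2)=[N:8][S:2][CH2:6]1`: C3-C9 and S2-C6 are the two that form. The step drawn here, read from left to right, is a 1,3-dipolar cycloaddition of a nitrile sulfide to an alkene. No bond breaks outright. C9-C6 is the alkene double bond on the left and drops to a single bond in the product. C3-N8 is drawn as a triple bond on the left and as a double bond on the right.

Now the molecules, one at a time. The nitrile sulfide has a para-chlorophenyl ring on C3. Its N8 carries the formal plus charge, and S2, the terminal atom bonded to N8, carries the formal minus charge. The alkene partner is methacrolein, an aldehyde. Its C9 bears a methyl group and a formyl group, and C6 is the terminal methylene carbon with two hydrogens. C3-C9 joins the nitrile carbon to the substituted alkene carbon, while S2-C6 joins the sulfur end of the dipole to the methylene end.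

The right side is a single neutral molecule with no formal charges, and it contains a five-membered ring. Reading round that ring gives S2, N8, C3, C9 and C6, with C6 bonded back to S2. The neighbours of C9 in the product are the methyl group, the formyl group, C3 and C6: four different groups, and the drawing gives this centre one defined configuration.

Each reaction energy is taken between the separate, relaxed molecules of the two sides; one set of geometries, optimised at B3LYP-D3(BJ)/def2-SVP, serves both levels; electronic energies in the gas phase are used throughout. This step's reaction energy reads -37.7 kcal/mol at B3LYP-D3(BJ)/def2-SVP and -34.0 kcal/mol at B3LYP-D3(BJ)/def2-TZVP: a shift of +3.7 kcal/mol. Within the class, over 792 counted steps, the shift has a median of +3.6 kcal/mol, eight of ten from +2.7 kcal/mol to +4.7 kcal/mol; among those counted, this step lies inside that span. For a further step in this class, add 3.6 kcal/mol to its reaction energy at B3LYP-D3(BJ)/def2-SVP to estimate the one at B3LYP-D3(BJ)/def2-TZVP, give or take 1.1 kcal/mol (how far that span reaches from its median); the margin is on the shift between the two levels alone, not on how accurate either level is. For this step the rule yields -37.7 kcal/mol plus 3.6 kcal/mol, that is -34.1 kcal/mol, against -34.0 kcal/mol at B3LYP-D3(BJ)/def2-TZVP, a gap of 0.1 kcal/mol, inside the margin. On the same geometries the more reliable ωB97M-V/def2-TZVP gives this step a reaction energy of -46.5 kcal/mol.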